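At the reactant end of the path two separate molecules lie side by side: the alkene `C=C(C)C`, written with labels as `C[C:8](C)=[CH2:2]`, and the three-membered peroxide ring `OC1(O)OO1`, written with labels as `O[C:5]1([OH:7])O[O:6]1`. In the alkene, C8 carries two methyl groups and is doubly bonded to the methylene carbon C2. In the ring compound, C5 is bonded to both ring oxygens, one of which is O6, and bears two hydroxyl groups outside the ring; one of these is O7 with its hydrogen H7.

The product `C[C:8](C)([CH3:2])[O:6]O[C:5](=[O:7])O` tells which bonds have to change. C2-H7 forms, turning the methylene end into a third methyl group. C8-O6 forms, tying the alkene carbon to the peroxide unit. O7-H7 breaks, and C5-O6 breaks, which opens the small ring while the oxygen-oxygen link stays drawn as it was. C5-O7 rises to a double bond, and C8-C2 drops to a single bond. Going round C2, H7, O7, C5, O6 and C8, the reacting atoms make up a ring of six at the transition state.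

Several questions are open. Where on the path does the transition state lie? How high is it? At that point, how far has the hydrogen moved, and how far have the two bonds to O6 changed? Is there one stage or are there several?

Two conventions are needed to read the answers: by bond order is meant the Wiberg bond order in the IAO basis, and barriers are counted from the complex of the two partners; unless something else is named they are given in electronic energy, in the gas phase, at B3LYP-D3(BJ)/def2-SVP.

On the number of stages, the calculation finds that the path runs in one stage. As to the location of the top, the transition state lies at 30% of the stretch of the path in which the bonds change, and judged by how far the bond changes have come, the transition state is central. What matters there is the position of H7 between O7 and C2, set against the state of the two bonds to O6: 30% into the stretch of the path in which the bonds change, the electronic energy at B3LYP-D3(BJ)/def2-SVP in the gas phase stands at 29.2 kcal/mol above the complex of the two partners; C2-H7 is 1.26 Å long (bond order 0.55), C8-O6 is 2.22 Å long (0.22), O7-H7 is 1.39 Å long (0.29), C5-O6 is 1.58 Å long (0.56). For the hydrogen transfer against the closing carbon-oxygen contact, the calculation finds that at the transition state, C2-H7 is further along than C8-O6, and at the transition state, O7-H7 is further along than C8-O6. Against the opening of the small ring, at the transition state, C5-O6 is less advanced than C2-H7, and at the transition state, O7-H7 is further along than C5-O6.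

The height of this point comes out as a 29.2 kcal/mol barrier in electronic energy above the complex of the two partners at B3LYP-D3(BJ)/def2-SVP in the gas phase. A single-point energy on the same geometries gives a 34.0 kcal/mol barrier in electronic energy above the complex of the two partners at ωB97M-V/def2-TZVP//B3LYP-D3(BJ)/def2-SVP in the gas phase.

Beyond the top, the things to watch are the separation of C8 and O6, the separation of C5 and O6, and the distance H7 has put between itself and O7. At the product end of the stretch these can be inspected again: 99% into the stretch of the path in which the bonds change, the electronic energy at B3LYP-D3(BJ)/def2-SVP in the gas phase stands at -14.0 kcal/mol above the complex of the two partners; C2-H7 is 1.09 Å long (bond order 0.91), C8-O6 is 1.55 Å long (0.84), O7-H7 is 1.90 Å long (0.03), C5-O6 is 2.07 Å long (0.06).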